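Which bonds have to be made and broken is read from the labelled reaction `C/[CH:3]=[CH:2]\CO.FC(F)(F)[C:7](=[O:9])[O:5][OH:1]>>C[C@@H:3]1[C@H:2](CO)[O:1]1.FC(F)(F)[C:7]([OH:9])=[O:5]`. As drawn, from left to right, this step is an epoxidation of an alkene by a peracid (the Prilezhaev reaction).

Three bonds have to form: C3-O1 and C2-O1, which join a single oxygen to both alkene carbons, and H1-O9, which gives the acid product its hydroxyl group. Two bonds have to break: O1-O5, the peroxide link of the peracid, and O1-H1, the bond between the oxygen that is handed over and its hydrogen. Three other bonds stay in place and change their order. C3-C2 drops to a single bond. C7-O9 drops to a single bond. O5-C7 rises to a double bond.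

The alkene `C/[CH:3]=[CH:2]\CO` is a chain of four carbons with a hydroxyl group at one end. Its double bond joins C3 to C2 and is drawn cis. C3 bears a methyl group and one hydrogen, and C2 bears a hydroxymethyl group and one hydrogen. The hydroxyl oxygen stands one carbon away from C2; it carries no label, and none of its bonds changes.

The peracid `FC(F)(F)[C:7](=[O:9])[O:5][OH:1]` has C7 at its centre. C7 bears the trifluoromethyl group and the doubly bonded O9, and it is singly bonded to O5. O5 links C7 to O1, and O1 is the terminal oxygen, which carries H1. The trifluoromethyl group keeps its three fluorines and its bond to C7 on both sides of the reaction.

O1 leaves the peracid and ends up in the epoxide `C[C@@H:3]1[C@H:2](CO)[O:1]1`, a three-membered ring of C3, C2 and O1. The methyl group stays on C3, the hydroxymethyl group stays on C2, and each ring carbon keeps its hydrogen. The other product, `FC(F)(F)[C:7]([OH:9])=[O:5]`, is trifluoroacetic acid. Its two oxygens on C7 have traded roles: O5, once a peroxide oxygen, is now the carbonyl oxygen, and O9, once the carbonyl oxygen, now carries the former H1. H1 thus moves from O1 to O9 in the same step in which O1 moves to the alkene carbons.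

Counted from the complex of the two partners, the energies are electronic, at B3LYP-D3(BJ)/def2-SVP in the gas phase; how far a bond has come is measured by the share made of its change in Wiberg bond order from end to end of the path. The step has a barrier of 16.3 kcal/mol and a reaction energy of -61.6 kcal/mol. At the saddle point C3-O1 measures 2.33 Å (bond order 0.21), C2-O1 measures 2.06 Å (bond order 0.28), H1-O9 measures 1.74 Å (bond order 0.11), O1-H1 measures 1.00 Å (bond order 0.75) and O1-O5 measures 1.80 Å (bond order 0.54). The 120 steps of its class, computed alike, have a median of 28% for how far the several forming and breaking bonds have come at the saddle point, and eight of ten lie between 23% and 32%; here it is 23% on the mean: this step lies at the lower edge of that span, within a point of its end. These steps split at their median reaction energy, -52.6 kcal/mol: the more downhill half has its saddle points at a median of 27%, the other half at 29%: in this class the bonds have come less far at the saddle points of the more downhill steps; this step is of the more downhill half. Its class beside two others computed alike, in the order of their median reaction energies; each gives that median and the median of how far the bonds have come at the saddle points: this step's own class, 120 steps: -52.6 kcal/mol, 28%; 162 steps of the kind a [3,3]-sigmatropic rearrangement of an allylic cyanate or thiocyanate to an isocyanate or isothiocyanate: -29.8 kcal/mol, 38%; 210 steps of the kind an electrocyclic ring opening of a cyclobutene: -9.5 kcal/mol, 45%. On a next step of this step's class allow for 5 points to either side of the class's median: eight of ten or more of its steps lie within that; less far the more downhill that next step is.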